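Which bonds have to be made and broken in `CO[C:2]1=[C:1](C(C)=O)[C@@H:9]2CC[C@H:5]1[C:3]2=[O:7]>>CO[C:2]1=[CH:5]CC[CH:9]=[C:1]1C(C)=O.[C-:3]#[O+:7]`? As drawn, from left to right, this step is a cheletropic loss of carbon monoxide from a cyclic ketone to a diene. C9-C3 breaks and C5-C3 breaks. No bond forms between atoms that stood apart. What is the reactant? It is a bicyclic ketone with seven ring carbons, in which the carbonyl carbon C3 forms a one-atom bridge between C9 and C5. What sits at the reacting atoms? C9 and C5 each carry one hydrogen and a ring methylene group, and those two methylene groups are bonded to each other. C1 bears the acetyl group and C2 the methoxy group. C3 is bonded to C9, C5 and O7 and to nothing else. Now the remaining bonds: C9-C1 rises to a double bond, C2-C5 rises to a double bond, and C1-C2 drops to a single bond. C3-O7, drawn double in the ketone, is drawn triple in carbon monoxide, with a negative formal charge on C3 and a positive one on O7. And the diene? You have a six-membered carbon ring, with C1 and C2 as its two central diene atoms. The geometries are those optimised in the gas phase, and a solvent model enters by single-point energies on them; one level serves throughout, B3LYP-D3(BJ)/def2-SVP, and the energies are electronic; every barrier is taken from the reactant at its lowest located minimum. From the gas phase to a conductor-like polarizable continuum model of acetonitrile this step's barrier goes from 35.7 kcal/mol to 39.0 kcal/mol: a change of +3.3 kcal/mol. Taking the 453 counted steps of the class together, this change of medium moves the barrier by +1.9 kcal/mol in the median; +1.0 kcal/mol to +2.4 kcal/mol covers eight of ten steps; this step belongs to those counted and lies above that span. With a further step of the class in view, add 1.9 kcal/mol to the value in the gas phase, and the result estimates that step's barrier in the conductor-like model of acetonitrile, the margin being 0.9 kcal/mol, the span's greatest distance from the median; that margin is on the change of medium alone. For the step at hand, 35.7 kcal/mol plus 1.9 kcal/mol gives 37.6 kcal/mol, and the calculation in the conductor-like model of acetonitrile has 39.0 kcal/mol, and that leaves 1.4 kcal/mol, outside the margin; with nothing added the gap would be 3.3 kcal/mol.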